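What the forecaster had before it were the two drawn reactants, the drawn product, the bonds that change, and the method to be applied; no energy, no distance and no bond order of the calculation was available to it. The whole step is `[H]/[N:1]=[CH:7]\C(=O)C=O.[OH2:6]>>O=CC(=O)[CH2:7][NH:1][OH:6]`. In naming the molecules, partner A is `[OH2:6]`, which bears O6 and H6, and partner B is `[H]/[N:1]=[CH:7]\C(=O)C=O`, which bears N1 and C7. From the drawings alone the following can be read. The hydroxyl oxygen O6 ends on the nitrogen N1, and the hydrogen H6 ends on the carbon C7. O6-H6 breaks, C7-H6 forms and N1-O6 forms. The reacting atoms N1, C7, H6 and O6 form a ring of four atoms at the transition state. C7 carries a ketone carbonyl group, and an aldehyde group stands next to that.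

The forecaster reasoned that an addition through so small a ring should be costly. It reasoned further that this orientation should be costlier than the usual hydration of an imine. In the forecaster's view carbon would be a poor acceptor for a proton-like hydrogen, and nitrogen with its lone pair would not welcome a nucleophilic oxygen. The forecaster thought that the two carbonyl groups should make C7 electrophilic, which it judged to be of use only for a hydride-like transfer. It concluded that the polarisation of the substrate would bring little relief. On the geometry, the forecaster pictured the migrating hydrogen roughly midway between its old and new partners at the saddle point. The bond to oxygen should then be appreciably stretched, and the bond to carbon should still be long. The forecaster assumed a reaction energy that would be mildly favourable at best. It inferred from this that the transition state should be central.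

The geometry is taken up before the energy. In the reactant, the bond that has to be given up starts from an O6-H6 distance of 0.97 Å at the reactant end of the path. At the optimised saddle point the same pair of atoms shows an O6-H6 distance of 1.24 Å at the transition state. The forecast of 1.30 Å for O6-H6 was 0.06 Å too long, which counts as a hit. The hydrogen's new contact is described by a C7-H6 distance of 1.46 Å, against a C7-H6 distance of 1.10 Å at the product end of the path. On this second distance, the blind forecast of 1.40 Å for C7-H6 at the transition state was 0.06 Å too short, which counts as a hit. The heavy-atom contact completes the ring with an N1-O6 distance of 1.68 Å. The saddle point has a single imaginary frequency of 1991i cm-1. Within that mode, O6-H6 makes up 55% of the stretching of the three forming and breaking bonds in the imaginary mode, and C7-H6 makes up 45% of the stretching of the three forming and breaking bonds in the imaginary mode.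

How far each bond has come is a matter of bond orders, and a convention is needed: the charges are IAO charges and the bond orders are of Wiberg's kind, in the IAO basis, at B3LYP-D3(BJ)/def2-SVP. By that count, N1-O6 has covered 76% of the way to its product bond order at the transition state, while O6-H6 has covered 50% of the way to its product bond order. For the bond to carbon, C7-H6 has covered 42% of the way to its product bond order. The calculation also states that at the transition state, C7-H6 is less advanced than N1-O6. For the three bonds as a group, on average the three forming and breaking bonds stand at 56% of their change in bond order at the transition state. Where the saddle point lies on the path is thereby addressed: the blind forecast that the transition state would be central holds: this is a central transition state.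

There remains the height of the barrier. The convention for the energies comes with it: the level is ωB97M-V/def2-TZVP//B3LYP-D3(BJ)/def2-SVP in the gas phase and the energies are given in electronic energy, unless something else is named; a barrier is counted from the separated molecules. On the geometry's own functional the step has a 61.9 kcal/mol barrier in electronic energy above the separated molecules at B3LYP-D3(BJ)/def2-SVP in the gas phase. A single-point evaluation with a second functional yields a 71.3 kcal/mol barrier in electronic energy above the separated molecules at M06-2X/def2-TZVP//B3LYP-D3(BJ)/def2-SVP in the gas phase. The reference value of this discussion is a 69.2 kcal/mol barrier in electronic energy above the separated molecules at ωB97M-V/def2-TZVP//B3LYP-D3(BJ)/def2-SVP in the gas phase. Against that value, the blind forecast of 52.0 kcal/mol for the barrier in electronic energy above the separated molecules at ωB97M-V/def2-TZVP//B3LYP-D3(BJ)/def2-SVP in the gas phase was 17.2 kcal/mol too low.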